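`C[CH:6]=[N+:2]=[N-:3].CC[C:9]#[C:4]C>>CC[C:9]1=[C:4](C)[N:3]=[N:2][C@H:6]1C`

`C[CH:6]=[N+:2]=[N-:3].COC[C:9]#[C:4]C>>COC[C:9]1=[C:4](C)[N:3]=[N:2][C@H:6]1C`

The two reactions drawn here belong to one class: read from left to right, each is a 1,3-dipolar cycloaddition of a diazo compound to an alkyne.

The single change between the two drawings is the group on C9 of the alkyne: an ethyl group in the ethyl member, a methoxymethyl group in the methoxymethyl member. Both groups reach C9 through a methylene carbon; the ethyl group ends there in a methyl, the methoxymethyl group in an oxygen carrying a methyl. C9 is itself an atom that takes on a new bond, and the changed group sits directly on it. The other partner is diazoethane in both members, with C6 carrying a methyl and a hydrogen, joined to the central nitrogen N2, which is joined to the terminal nitrogen N3. The other alkyne carbon, C4, carries a methyl in both. Two bonds form in each member: C6-C9 and N3-C4. C6-N2 drops to a single bond, and C9-C4 drops from a triple to a double bond. No atom leaves either molecule. Each product is a ring of five atoms, running C6, N2, N3, C4, C9, with N2 and N3 doubly bonded. C6 is now a ring carbon bearing its methyl and hydrogen, drawn with one defined handedness. C9 keeps its group in each product.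

Each structure is the one optimised at B3LYP-D3(BJ)/def2-SVP, whatever the level of its energy; both members' barriers are counted from the separated molecules; gaps of 1.0 kcal/mol or less are left uncalled; the numbers compared are electronic energies in the gas phase.

The barriers at B3LYP-D3(BJ)/def2-SVP are 14.1 kcal/mol for the ethyl member and 9.7 kcal/mol for the methoxymethyl member: the methoxymethyl member has the lower barrier, by 4.4 kcal/mol.

The ethyl member's barrier stands at 17.3 kcal/mol and the methoxymethyl member's at 13.4 kcal/mol at ωB97M-V/def2-TZVP, a gap of 3.9 kcal/mol with the methoxymethyl member as the lower.

Between B3LYP-D3(BJ)/def2-SVP and ωB97M-V/def2-TZVP the two barriers move by +3.2 kcal/mol (the ethyl member) and +3.7 kcal/mol (the methoxymethyl member); taken as the methoxymethyl member's barrier less the ethyl member's, the gap is -4.4 kcal/mol at B3LYP-D3(BJ)/def2-SVP and -3.9 kcal/mol at ωB97M-V/def2-TZVP, a move of 0.5 kcal/mol.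

For the 560 pairs counted in this class, which 484 reactions make up, a barrier's move has a median size of 3.5 kcal/mol, a gap's move one of 0.4 kcal/mol, and eight of ten gaps move by no more than 1.0 kcal/mol; of the 403 pairs whose gap is called at B3LYP-D3(BJ)/def2-SVP, the order at ωB97M-V/def2-TZVP is the same in 370, the reverse in 6 and too close to call in 27; the class's count takes in this pair too.

Should a further pair of this class come up, what the gap is at B3LYP-D3(BJ)/def2-SVP serves as the estimate at ωB97M-V/def2-TZVP, and eight of ten stay within 1.0 kcal/mol of that; against a gap's 0.4 kcal/mol, a barrier's own median move is 3.5 kcal/mol: twice as much or more; these numbers leave aside how near either level comes to the truth.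

With 0.5 kcal/mol, the move of this pair's gap lies within the allowance of 1.0 kcal/mol; the order of the two holds, with the methoxymethyl member the lower at B3LYP-D3(BJ)/def2-SVP as at ωB97M-V/def2-TZVP.

How often such an estimate holds was counted on some computed cases of the class; for further cases it may hold less often.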